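The question is how high the barrier of the step below stands and from what that number is counted. As drawn, `CS(=O)(=O)[C:9]([CH:4]=[CH2:7])=[CH2:8].C1CC([CH:1]=[O:3])C1>>CS(=O)(=O)[C:9]1=[CH:4][CH2:7][C@@H:1](C2CCC2)[O:3][CH2:8]1` has the methylsulfonyl group on C9. C9 also carries the methylene end C8 and is bonded to C4, which in turn is bonded to the methylene end C7. The cyclobutyl group sits on C1, the aldehyde carbon doubly bonded to O3. C7-C1 forms and C8-O3 forms, so a six-membered ring closes. C4-C9 rises to a double bond, while C7-C4, C9-C8 and C1-O3 each drop to a single bond.

As drawn, from left to right, this step is a hetero-Diels-Alder reaction of a diene with a heterodienophile.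

The forecaster reasoned that the sulfonyl group would pull electron density out of the diene. The forecaster judged the aldehyde to be electron-poor too and the pair to be poorly matched. The forecaster expected a sluggish addition because the carbon-oxygen pi bond would be strong and the diene would have to adopt its less favourable s-cis shape. It reasoned that the barrier would be that of an uncatalysed addition between two nonactivated partners. For the reaction energy, the forecaster reasoned that two pi bonds would give way to two new single bonds with a clear release of energy. It expected less release than in an all-carbon case because the lost carbon-oxygen pi bond would be strong and the diene would give up some conjugation.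

Unless the sentence names something else, read every energy as electronic energy at ωB97M-V/def2-TZVP on geometries from B3LYP-D3(BJ)/def2-SVP in the gas phase and every barrier as measured from the separated molecules. The calculation gives the step a 21.5 kcal/mol barrier at ωB97M-V/def2-TZVP//B3LYP-D3(BJ)/def2-SVP in the gas phase, in electronic energy, above the separated molecules. The blind forecast of 31.0 kcal/mol for the barrier in electronic energy above the separated molecules at ωB97M-V/def2-TZVP//B3LYP-D3(BJ)/def2-SVP in the gas phase was 9.5 kcal/mol too high.

That count starts from the separated molecules. The two partners also form a complex, which offers a second starting point. From that complex the step has a 25.9 kcal/mol barrier at ωB97M-V/def2-TZVP//B3LYP-D3(BJ)/def2-SVP in the gas phase, in electronic energy, above the complex of the two partners.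

The structures can also stay as they are while the level of theory changes. With the saddle point and the minima on both sides kept as optimised at B3LYP-D3(BJ)/def2-SVP, the barrier in electronic energy above the separated molecules in the gas phase comes to 16.8 kcal/mol at B3LYP-D3(BJ)/def2-SVP, 20.1 kcal/mol at B3LYP-D3(BJ)/def2-TZVP, 14.9 kcal/mol at PBE0-D3(BJ)/def2-SVP, 17.0 kcal/mol at PBE0-D3(BJ)/def2-TZVP and 21.5 kcal/mol at ωB97M-V/def2-TZVP. Set against the level of the geometries, in electronic energy in the gas phase, the change from B3LYP-D3(BJ)/def2-SVP to B3LYP-D3(BJ)/def2-TZVP//B3LYP-D3(BJ)/def2-SVP raises the barrier, counted from the separated molecules, by 3.3 kcal/mol. For the second comparison, in electronic energy in the gas phase, the change from B3LYP-D3(BJ)/def2-SVP to PBE0-D3(BJ)/def2-SVP//B3LYP-D3(BJ)/def2-SVP lowers the barrier, counted from the separated molecules, by 1.9 kcal/mol. The third comparison is this one: in electronic energy in the gas phase, the change from B3LYP-D3(BJ)/def2-SVP to PBE0-D3(BJ)/def2-TZVP//B3LYP-D3(BJ)/def2-SVP moves the barrier, counted from the separated molecules, by 0.2 kcal/mol: the two values count as about the same.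

What remains is where the step leads. The path closes with a -26.4 kcal/mol reaction energy at ωB97M-V/def2-TZVP//B3LYP-D3(BJ)/def2-SVP in the gas phase, in electronic energy, between the minima at the two ends of the path. The geometry's own level yields a -23.6 kcal/mol reaction energy at B3LYP-D3(BJ)/def2-SVP in the gas phase, in electronic energy, between the minima at the two ends of the path. The two sides as free molecules show a -30.7 kcal/mol reaction energy at ωB97M-V/def2-TZVP//B3LYP-D3(BJ)/def2-SVP in the gas phase, in electronic energy, between the separate, relaxed molecules of the two sides. The blind forecast of -21.0 kcal/mol for the reaction energy in electronic energy between the separate, relaxed molecules of the two sides at ωB97M-V/def2-TZVP//B3LYP-D3(BJ)/def2-SVP in the gas phase was 9.7 kcal/mol too high.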